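Which bonds change in the step `CC(=O)[N-:6]/[N+:5](C)=[N:8]/C.COC(=O)O[CH:1]=[CH2:9]>>COC(=O)O[C@@H:1]1[N:8](C)[N:5](C)[N:6](C(C)=O)[CH2:9]1`, and what barrier does it carry? On the azimine `CC(=O)[N-:6]/[N+:5](C)=[N:8]/C`, an acetyl group sits on the terminal nitrogen N6, which carries the formal negative charge; a methyl group sits on the central nitrogen N5, which carries the formal positive charge; and a second methyl group sits on the other terminal nitrogen N8, joined to N5 by a double bond. On the alkene `COC(=O)O[CH:1]=[CH2:9]`, the oxygen of a methyl carbonate group sits on C1, which also bears one hydrogen, and C9 at the other end of the double bond is a methylene end. As drawn, from left to right, this step is a 1,3-dipolar cycloaddition of an azimine to an alkene. The reacting atoms are the two terminal nitrogens, N6 and N8, and the two alkene carbons, C1 and C9. N8, the nitrogen with the methyl group, meets C1, the carbon with the carbonate oxygen: N8-C1 forms. N6, the nitrogen with the acetyl group, meets the methylene end: N6-C9 forms. N5 takes part in neither new bond. N8-N5 drops to a single bond, and C1-C9 drops to a single bond. The product holds a new five-membered ring, closed through C1, N8, N5, N6 and C9, with the three nitrogens in an unbroken chain, and it carries zero formal charge at every atom. In it C1 bears the carbonate oxygen, one hydrogen and N8; C9 is a ring methylene joined to N6; N8 and N5 each bear a methyl group, and N6 bears the acetyl group. Counted from the separated molecules: electronic energies, gas phase, geometries from B3LYP-D3(BJ)/def2-SVP throughout. The barrier of this step: 13.0 kcal/mol at M06-2X/def2-TZVP; 11.8 kcal/mol at ωB97M-V/def2-TZVP; the move, -1.2 kcal/mol. Of its class 162 steps are computed alike: for them that move has a median of -0.6 kcal/mol, and eight of ten lie between -1.4 kcal/mol and +0.2 kcal/mol: this step lies inside that span. In eight of ten or more of these steps the class's median, added to the barrier at M06-2X/def2-TZVP, gave the barrier at ωB97M-V/def2-TZVP to within 0.8 kcal/mol: on a next step of the class computed alike allow for that much. On this step itself 13.0 kcal/mol with the median added gives 12.4 kcal/mol, 0.6 kcal/mol from the 11.8 kcal/mol at ωB97M-V/def2-TZVP: within that allowance; taken as it is, the barrier at M06-2X/def2-TZVP misses that at ωB97M-V/def2-TZVP by 1.2 kcal/mol; this step is one of the 162 steps counted.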